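Student: What separates the barrier of this ring closure between two kinds of calculation, and what do I allow for on a next step of its class?

Tutor: Start with the drawing, and read the groups off it: `CCC(=O)c1ccc(/[N:1]=[CH:4]/[C:2](C)=[N+:5]=[N-:7])cc1>>CCC(=O)c1ccc(-[n:1]2[cH:4][c:2](C)[n:5][n:7]2)cc1`. As drawn, from left to right, this step is a ring closure of an alpha-diazoimine to a 1,2,3-triazole.

Take the open-chain molecule from the aryl end. A benzene ring carries a propanoyl ketone at one corner and, at the opposite corner, the imine nitrogen N1. N1 has no hydrogen; it is double-bonded to C4, and its other neighbour is that ring carbon. C4 bears one hydrogen and is joined by a single bond to C2. C2 carries a methyl group and is the carbon of the diazo group: it is double-bonded to N5, and N5 is double-bonded to the terminal nitrogen N7. As drawn, N5 bears a formal positive charge and N7 a formal negative charge. The chain N1, C4, C2, N5, N7 is five atoms long, with the aryl group on N1 and nothing beyond N7.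

Now the change. N1-N7 forms and joins the two ends of that chain. The product carries a new five-membered ring of three nitrogens and two carbons, beside the benzene ring and its ketone. Writing that new ring with localised bonds, N1-C4 and C2-N5 each drop to a single bond and C4-C2 rises to a double bond, while N5-N7 is now a ring bond. N1 bears the aryl group, C4 its hydrogen and C2 its methyl group; N5 and N7 carry no substituent, and the formal charges are gone.

Geometries from B3LYP-D3(BJ)/def2-SVP; on them electronic energies in the gas phase, barriers from the minimum at the reactant end of the path. At M06-2X/def2-TZVP this step's barrier is 11.2 kcal/mol, at ωB97M-V/def2-TZVP 9.1 kcal/mol: a move by -2.1 kcal/mol. Among the 31 steps of its class computed alike the median move is -2.2 kcal/mol; between -2.3 kcal/mol and -2.2 kcal/mol lie eight of ten: this step lies over the upper end of that span. What to allow for on a next step of this class computed alike: 0.1 kcal/mol around the barrier at M06-2X/def2-TZVP with the class's median added, as in eight of ten or more of these steps. On this step itself 11.2 kcal/mol with the median added gives 9.0 kcal/mol, 0.1 kcal/mol from the 9.1 kcal/mol at ωB97M-V/def2-TZVP: within that allowance; the allowance is the longer of the span's two sides, so a step beyond the span's nearer end can still lie within the allowance; without the median added the miss is 2.1 kcal/mol; this step is itself among the 31 steps counted.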